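The question is which bonds change between the labelled atoms in `C[CH:7]=[C:1]=O.O=[C:6]=[CH:3]Br>>C[C@@H:7]1[C:1](=O)[C@@H:3](Br)[C:6]1=O`, and what barrier this step has in each of two calculations.

As drawn, `C[CH:7]=[C:1]=O` carries a methyl group and one hydrogen on C7, and `O=[C:6]=[CH:3]Br` carries a bromine atom and one hydrogen on C3. Next to each of these substituted carbons stands a carbon with two double bonds and no substituent: C1 in the methyl-bearing molecule and C6 in the bromine-bearing molecule. C1 is doubly bonded to C7 and to its oxygen, and C6 is doubly bonded to C3 and to its oxygen. As drawn, from left to right, this step is a [2+2] cycloaddition of two ketenes to a cyclobutane-1,3-dione.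

Four carbons react: C7 and C1 from one molecule, C3 and C6 from the other. Two bonds form, and each of them links the two molecules. The new bond C7-C6 joins the methyl-bearing carbon to the carbonyl carbon of the bromine-bearing molecule. The new bond C1-C3 joins the carbonyl carbon of the methyl-bearing molecule to the carbon that holds the bromine. Each new bond therefore pairs a substituted carbon with an unsubstituted one. C7-C1 drops to a single bond, and C3-C6 drops to a single bond. The two carbon-oxygen double bonds stay as drawn, and no hydrogen changes its carbon. What is new in `C[C@@H:7]1[C:1](=O)[C@@H:3](Br)[C:6]1=O` is a four-membered carbon ring with its two carbonyl groups across the ring from each other, and with C7 and C3 now stereocentres that each bear one hydrogen and their substituent.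

Geometries from B3LYP-D3(BJ)/def2-SVP; on them electronic energies in the gas phase, barriers from the separated molecules. Between B3LYP-D3(BJ)/def2-SVP and ωB97M-V/def2-TZVP this step's barrier moves by +3.6 kcal/mol: from 9.0 kcal/mol to 12.6 kcal/mol. For that change the class's median is +4.6 kcal/mol over 99 steps computed alike; eight of ten lie between +3.6 kcal/mol and +5.9 kcal/mol; this step lies at the lower edge of that span. What to allow for on a next step of this class computed alike: 1.3 kcal/mol around the barrier at B3LYP-D3(BJ)/def2-SVP with the class's median added, as in eight of ten or more of these steps. This step's own sum, 13.6 kcal/mol, misses its barrier at ωB97M-V/def2-TZVP by 1.0 kcal/mol: within the allowance.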